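`C=C[N:8]=[N+:9]=[N-:5].FC(F)C[C:2]#[CH:3]`

Question: what does exchanging the vinyl group on N8 of the azide for an allyl group do to the barrier and to the transition state of its ring closure with the alkyne?

Both reactions use the same alkyne, `[CH:3]#[C:2]CC(F)F`, the same chain of three nitrogens N8, N9 and N5, and the same two new bonds, N8-C2 and N5-C3, and the product ring has five atoms. The vinyl reaction is drawn as `C=C[N:8]=[N+:9]=[N-:5].FC(F)C[C:2]#[CH:3]>>C=C[n:8]1[n:9][n:5][cH:3][c:2]1CC(F)F`, and the allyl reaction as `C=CC[N:8]=[N+:9]=[N-:5].FC(F)C[C:2]#[CH:3]>>C=CC[n:8]1[n:9][n:5][cH:3][c:2]1CC(F)F`. Only the group on N8 differs. In the vinyl member N8 is bonded directly to a carbon of the carbon-carbon double bond; in the allyl member a methylene group stands between N8 and that double bond. The varied group sits on an atom that gains a bond, and N5 stands at the other end of the chain.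

What happens to the barrier, and does any difference appear at N8-C2 or at N5-C3? Energies are given in electronic energy at ωB97M-V/def2-TZVP//B3LYP-D3(BJ)/def2-SVP in the gas phase and a barrier is counted from the separated molecules, unless something else is named. From the vinyl member to the allyl member the barrier in electronic energy above the separated molecules at ωB97M-V/def2-TZVP//B3LYP-D3(BJ)/def2-SVP in the gas phase goes down by 1.6 kcal/mol, from 20.3 kcal/mol to 18.7 kcal/mol.

Now the transition states, beginning at N8, the atom that carries the varied group. Bond orders are Wiberg bond orders in the IAO basis, at B3LYP-D3(BJ)/def2-SVP. The vinyl member shows N8-C2 at 2.22 Å and N5-C3 at 2.12 Å at the transition state of the vinyl member, and the allyl member shows N8-C2 at 2.21 Å and N5-C3 at 2.16 Å at the transition state of the allyl member. Across the pair, the two members are about the same in the N8-C2 distance, the mean share of their change in bond order that the two forming bonds have made and the synchronicity, all at the transition state. At the other end of the chain, N5-C3 at the transition state of the vinyl member, 2.12 Å, is shorter than that bond at the transition state of the allyl member, 2.16 Å.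

How far has each new bond come within its own member? N5-C3 and N8-C2 are about equally far along at the transition state of the vinyl member, and N5-C3 and N8-C2 are about equally far along at the transition state of the allyl member. On the position along the path, the transition state is early in both members.

Where does each reaction end? The reaction energy in electronic energy between the separate, relaxed molecules of the two sides at ωB97M-V/def2-TZVP//B3LYP-D3(BJ)/def2-SVP in the gas phase for the vinyl member, -71.8 kcal/mol, is higher than that for the allyl member, -76.4 kcal/mol.

The calculation also has a second pair of barriers: the barrier in electronic energy above the separated molecules at B3LYP-D3(BJ)/def2-SVP in the gas phase for the vinyl member, 14.0 kcal/mol, is higher than that for the allyl member, 11.6 kcal/mol.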